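Two groups sit on the double bond of `C/[CH:8]=[CH:10]\Br`: a methyl group on C8 and a bromine atom on C10. In `C[Si](C)(C)/[CH:10]=[CH:8]\C` the methyl group stays on C8, and a trimethylsilyl group takes the place of the bromine on C10. The partner in both reactions is `C[C:1](=[O:2])[O:3][OH:6]`, with H6 on O6 and O6 bonded to O3. For the bromo member the whole reaction is drawn as `C/[CH:8]=[CH:10]\Br.C[C:1](=[O:2])[O:3][OH:6]>>C[C@H:8]1[C@@H:10](Br)[O:6]1.C[C:1]([OH:2])=[O:3]`. C8-O6 and C10-O6 form, H6-O2 forms, O6-H6 breaks and O6-O3 breaks, and a ring closes on O6. The one change stands on C10, an atom that gains a bond in this reaction.

From these structures the forecaster reasoned that the barrier would depend mainly on the nucleophilicity of the alkene. It reasoned that bromine should withdraw electron density through its bonds and give back only weakly from its lone pairs. The forecaster concluded that the double bond in the bromo member would be deactivated. It reasoned that silicon should release electron density into the pi system through the carbon-silicon bond. A silicon substituent would also stabilise developing positive character on the neighbouring carbon. The forecaster concluded that the trimethylsilyl member should have the lower barrier, and it put a figure on the expected gap.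

Unless the sentence names something else, read every energy as electronic energy at ωB97M-V/def2-TZVP on geometries from B3LYP-D3(BJ)/def2-SVP in the gas phase and every barrier as measured from the separated molecules. As to direction, the blind forecast that the trimethylsilyl member would have the lower barrier holds: the barrier in electronic energy above the separated molecules at ωB97M-V/def2-TZVP//B3LYP-D3(BJ)/def2-SVP in the gas phase for the trimethylsilyl member, 21.8 kcal/mol, is lower than that for the bromo member, 27.6 kcal/mol. The blind forecast of 4.0 kcal/mol for the gap by which the trimethylsilyl member would lie below the other, both barriers taken in electronic energy above the separated molecules at ωB97M-V/def2-TZVP//B3LYP-D3(BJ)/def2-SVP in the gas phase, came out 1.8 kcal/mol too small, which counts as a hit. In the calculation, the barrier in electronic energy above the separated molecules at ωB97M-V/def2-TZVP//B3LYP-D3(BJ)/def2-SVP in the gas phase of the bromo member lies 5.8 kcal/mol above that of the trimethylsilyl member.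

Now the transition states. Bond orders are Wiberg bond orders in the IAO basis and charges are IAO charges, at B3LYP-D3(BJ)/def2-SVP. The transition state is early in both members. The bond that the change touches is C10-O6. At the transition state of the bromo member, C8-O6 is further along than C10-O6, and C10-O6 is further along than O6-H6 at the transition state of the bromo member. At the transition state of the trimethylsilyl member, H6-O2 is less advanced than C10-O6, and at the transition state of the trimethylsilyl member, O6-H6 is less advanced than C10-O6. Turning to C8-O6, on the neighbouring carbon, C8-O6 is further along than O6-H6 at the transition state of the bromo member, and C8-O6 is further along than O6-H6 at the transition state of the trimethylsilyl member. On the O6-O3 bond, at the transition state of the bromo member, O6-O3 is further along than C10-O6, and at the transition state of the trimethylsilyl member, C8-O6 is less advanced than O6-O3. Of the bonds at H6, H6-O2 and O6-H6 are about equally far along at the transition state of the bromo member, and at the transition state of the trimethylsilyl member, H6-O2 is less advanced than O6-O3.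

The two members are about the same in the mean share of their change in bond order that the several forming and breaking bonds have made, the charge on C8, the charge on O6, the charge on H6, the charge on O3, the charge on O2 and the synchronicity, all at the transition state. The charge on the substituted carbon stands apart: the charge on C10 at the transition state of the trimethylsilyl member, -0.32 e, is more negative than that at the transition state of the bromo member, -0.16 e. At the far end of the step, the reaction energy in electronic energy between the separate, relaxed molecules of the two sides at ωB97M-V/def2-TZVP//B3LYP-D3(BJ)/def2-SVP in the gas phase for the bromo member, -50.3 kcal/mol, is lower than that for the trimethylsilyl member, -48.2 kcal/mol. The geometry calculations themselves have a pair of barriers too, and the barrier in electronic energy above the separated molecules at B3LYP-D3(BJ)/def2-SVP in the gas phase for the bromo member, 15.0 kcal/mol, is higher than that for the trimethylsilyl member, 8.6 kcal/mol.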